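The forecaster could see the structures, the changing bonds, the level and the medium; it could see no number of the calculation.

The reaction as drawn is `C[CH2:3]C.N[N:8](N)[CH:9]=O>>C[CH:3](C)[CH:9]=O.N[NH:8]N`. Partner A is `C[CH2:3]C`, which bears C3 and H3, and partner B is `N[N:8](N)[CH:9]=O`, which bears N8 and C9.

What happens to the atoms? C3 is the central carbon of the three-carbon chain, and N8 carries two amino groups and the formyl carbon C9. The C3-H3 bond breaks and the N8-C9 bond breaks; the new bonds are C3-C9 and H3-N8. H3 passes from carbon to nitrogen, and the formyl group passes from nitrogen to carbon. C3, H3, N8 and C9 form a ring of four atoms at the transition state.

How high should such an exchange climb? The forecaster reasoned that a four-centre exchange in one ring should be forbidden in the simple sense. It expected no low-lying orbital to relay the electrons, and it expected the exchange to be costly. It thought that the alkane carbon would be unactivated, and that being secondary would weaken its bond to hydrogen only slightly. The forecaster reasoned that the lone pair on N8 could reach toward the migrating hydrogen with some polar assistance. It judged that nothing here would lower the cost much, and it guessed a figure for the barrier on those lines.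

And the shape of the saddle point? The forecaster thought the hydrogen transfer would be partway done there. It expected C3-H3 to be stretched beyond its normal length, and it expected H3-N8 to be still long. The forecaster pictured both partial bonds as comparable in extension, and it concluded that the transition state should sit centrally along the path.

How high is the climb in the calculation? What follows is electronic energy at ωB97M-V/def2-TZVP on geometries from B3LYP-D3(BJ)/def2-SVP in the gas phase wherever nothing else is named, with each barrier counted from the complex of the two partners. The path has a single stage, and the saddle point carries a single imaginary frequency of 1591i cm-1. With the saddle point and the minima on both sides kept as optimised at B3LYP-D3(BJ)/def2-SVP, the barrier in electronic energy above the complex of the two partners in the gas phase comes to 76.9 kcal/mol at B3LYP-D3(BJ)/def2-SVP, 78.8 kcal/mol at M06-2X/def2-TZVP and 79.0 kcal/mol at ωB97M-V/def2-TZVP. The blind forecast of 72.0 kcal/mol for the barrier in electronic energy above the complex of the two partners at ωB97M-V/def2-TZVP//B3LYP-D3(BJ)/def2-SVP in the gas phase was 7.0 kcal/mol too low.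

What does the climb cost each partner? The electronic distortion energy of partner B at B3LYP-D3(BJ)/def2-SVP in the gas phase, 23.9 kcal/mol, is smaller than that of partner A, 46.0 kcal/mol. Once distorted, the partners meet with an electronic interaction energy of 1.7 kcal/mol between the two distorted partners at the transition state at B3LYP-D3(BJ)/def2-SVP in the gas phase. Across the two molecules, the gap from the HOMO of partner B to the LUMO of partner A at B3LYP-D3(BJ)/def2-SVP, 8.7 eV, is smaller than the gap from the HOMO of partner A to the LUMO of partner B at B3LYP-D3(BJ)/def2-SVP, 9.4 eV. For the step as a whole, the calculation has a reaction energy of 14.1 kcal/mol in electronic energy between the minima at the two ends of the path at ωB97M-V/def2-TZVP//B3LYP-D3(BJ)/def2-SVP in the gas phase.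

How far has H3 travelled at the saddle point? On the carbon side the optimised structure has a C3-H3 distance of 1.11 Å at the reactant end of the path and a C3-H3 distance of 1.52 Å at the transition state. The forecast of 1.40 Å for C3-H3 was 0.12 Å too short. On the nitrogen side the path has an H3-N8 distance of 1.02 Å at the product end of the path and an H3-N8 distance of 1.22 Å at the transition state. The forecast of 1.30 Å for H3-N8 was 0.08 Å too long, which counts as a hit. The two heavy-atom bonds of the ring stand at a C3-C9 distance of 2.16 Å and an N8-C9 distance of 1.60 Å.

Which atoms carry the motion across the saddle point? Of the stretching of the four forming and breaking bonds in the imaginary mode, C3-H3 makes up 61%, and of the stretching of the four forming and breaking bonds in the imaginary mode, H3-N8 makes up 38%.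

Two more measures remain. Bond orders are Wiberg bond orders in the IAO basis and charges are IAO charges, at B3LYP-D3(BJ)/def2-SVP. Where does the charge go? The migrating atom H3 has a charge of 0.10 e on H3 at the reactant end of the path and a charge of 0.28 e on H3 at the transition state. Between the molecules, partner A has given up 0.04 e of charge at the transition state, and partner B has taken up 0.04 e of charge at the transition state.

How far has each bond come at the saddle point? The bond order of N8-C9 at the transition state, 0.73, is larger than that of C3-H3, 0.27, and the bond order of C3-C9 at the transition state, 0.38, is smaller than that of H3-N8, 0.49. On the hydrogen's side, C3-H3 stands at 71% of its change in bond order at the transition state, and H3-N8 stands at 53% of its change in bond order. On the side of the formyl carbon, C3-C9 stands at 39% of its change in bond order, and N8-C9 stands at 41% of its change in bond order. Along the path C3-H3 and H3-N8 change together. The four forming and breaking bonds have made 51% of their change in bond order on average at the transition state. Concerning the place of the saddle point on the path, the blind forecast that the transition state would be central holds: the saddle point is central.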